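Let us read the bonds off the drawings before anything else. The reactant is `CCNC(C)(C)C`, and with labels on the reacting atoms it is `C[CH2:7][NH:4][C:6](C)(C)[CH3:2]`. The products are `C/[CH:7]=[NH+:4]\[C-:6](C)C` and `[CH4:2]`. What has to happen? C6-C2 breaks, which frees the carbon C2 from the carbon C6 next to nitrogen. C7-H7 breaks on the other side of N4. C2-H7 forms, and the departing carbon leaves with that hydrogen as `[CH4:2]`. You can trace the reacting atoms round yourself: C2, C6, N4, C7, H7 and back to C2, a ring of five atoms at the transition state. In the drawn product C7-N4 rises to a double bond, N4 carries a formal positive charge and C6 a formal negative one.

Now the question that opens an estimate: which other reactions change the same bonds?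

What makes these reactions one class: C2-H7 forms, C6-C2 and C7-H7 break, and C6-N4 and C7-N4 change their bond order; one reactant molecule; the RGD1 data set, computed anew at B3LYP-D3(BJ)/def2-SVP. Nothing else is shared by rule. The numbers of the class are counted over 43 of the reactions of this class from the RGD1 data set that we have computed anew, each with a path of our own that joins its two ends.

Before you lean on such a collection, ask how close it comes to its own entries. You need the convention for the energies here: barriers are counted from the minimum at the reactant end of the path; unless something else is named they are given in electronic energy, in the gas phase, at ωB97M-V/def2-TZVP//B3LYP-D3(BJ)/def2-SVP. The test over the collection gives a mean absolute error of 5.2 kcal/mol for the card's own estimate of the barrier in electronic energy (the median of the other members), each member left out in turn.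

Where does the collection sit? Its middle is a median barrier of the class of 83.9 kcal/mol in electronic energy above the minimum at the reactant end of the path. Toward the upper end you find a 90th-percentile barrier of the class of 90.5 kcal/mol.

What does that say for our amine, before its own saddle point is looked at? Here the class card's estimate of 84.1 kcal/mol for the barrier in electronic energy above the minimum at the reactant end of the path at ωB97M-V/def2-TZVP//B3LYP-D3(BJ)/def2-SVP in the gas phase, made without this reaction, came out 0.2 kcal/mol too high.

And the case itself? The calculation finds an 83.9 kcal/mol barrier in electronic energy above the minimum at the reactant end of the path at ωB97M-V/def2-TZVP//B3LYP-D3(BJ)/def2-SVP in the gas phase. What lies at the far end of the path? The two products come with a reaction energy of 49.1 kcal/mol in electronic energy between the minima at the two ends of the path at ωB97M-V/def2-TZVP//B3LYP-D3(BJ)/def2-SVP in the gas phase.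

Now the geometry. How stretched are these bonds at the saddle points of the collection? For the new bond to hydrogen the spread runs from a 10th-percentile C2-H7 length of 1.31 Å at the transition states of the class to a 90th-percentile C2-H7 length of 1.53 Å. For the carbon-carbon bond that is given up you have a median C6-C2 length of 2.60 Å and a 90th-percentile C6-C2 length of 2.70 Å.

Take our three bonds in turn. For the forming bond, the class card's estimate of 1.47 Å for C2-H7 at the transition state, made without this reaction, came out 0.03 Å too short. For the carbon-carbon bond, the class card's estimate of 2.61 Å for C6-C2 at the transition state, made without this reaction, came out 0.01 Å too long. For the hydrogen's old bond, the class card's estimate of 1.36 Å for C7-H7 at the transition state, made without this reaction, came out 0.04 Å too long. The optimised saddle point of this reaction has 1.50 Å for C2-H7 and 2.60 Å for C6-C2 and 1.32 Å for C7-H7 at the transition state.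

Lengths alone do not tell you how far a bond has changed, and for that you turn to bond orders: the bond orders are of Wiberg's kind, in the IAO basis, at B3LYP-D3(BJ)/def2-SVP. Which of the two breaking bonds has come further? By that measure C6-C2 is further along than C7-H7 at the transition state. And where along the path does the saddle point lie? Taken as a whole, this is a central transition state.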